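`Clc1ccc([C:1]#[N+:3][S-:8])cc1.C[C:2]#[CH:4]>>C[c:2]1[c:1](-c2ccc(Cl)cc2)[n:3][s:8][cH:4]1`

`Clc1ccc([C:1]#[N+:3][S-:8])cc1.CO[C:2]#[CH:4]>>CO[c:2]1[c:1](-c2ccc(Cl)cc2)[n:3][s:8][cH:4]1`

Each of the two reactions drawn here, read from left to right, is a 1,3-dipolar cycloaddition of a nitrile sulfide to an alkyne.

The single change is the group on C2 of the alkyne: a methyl group in the methyl member, a methoxy group in the methoxy member, attached through its oxygen. Everything else in the drawings is shared. The nitrile sulfide is the same molecule in both: a para-chlorophenyl ring on C1, a triple bond from C1 to N3, and S8 on N3, with a positive formal charge on N3 and a negative one on S8. The alkyne is terminal in both, with a triple bond from C2 to C4 and a hydrogen on C4. Two new bonds form in each reaction: C1-C2 and S8-C4. No bond breaks in the drawing; C1-N3 and C2-C4, triple bonds in the reactants, become bonds of the new ring. The changed group sits directly on an atom that gains a bond. The ring has five members, running C1, N3, S8, C4, C2. Each product is an isothiazole with the para-chlorophenyl ring on C1, hydrogen on C4, and the methyl or methoxy group on C2.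

The numbers compared are electronic energies at B3LYP-D3(BJ)/def2-SVP; the geometries come from the gas phase for both media; which barrier is the lower is said only for gaps over 1.0 kcal/mol; both members' barriers are counted from the separated molecules.

In the gas phase, the methyl member has a barrier of 9.9 kcal/mol and the methoxy member one of 7.9 kcal/mol; the gap is 2.0 kcal/mol, and the lower barrier is the methoxy member's.

The methyl member comes to a barrier of 12.3 kcal/mol in a conductor-like polarizable continuum model of acetonitrile, the methoxy member to one of 11.3 kcal/mol, a gap of 1.0 kcal/mol: too close to call.

Between the gas phase and the conductor-like model of acetonitrile the two barriers move by +2.4 kcal/mol (the methyl member) and +3.4 kcal/mol (the methoxy member); the gap, the methoxy member's barrier less the methyl member's, goes from -2.0 kcal/mol to -1.0 kcal/mol: a move of 1.0 kcal/mol.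

Over 312 counted pairs, made of 247 reactions of this class, the sizes of the moves have these medians: 2.4 kcal/mol for a barrier, 0.2 kcal/mol for a gap; for eight of ten gaps the move is 0.6 kcal/mol or less; 99 of the pairs have a gap that is called in the gas phase: in the conductor-like model of acetonitrile the order is kept in 75 of these, turned round in none and too close to call in 24; this pair is one of those counted.

When a further pair of the class is taken up, the gap in the gas phase carries over to the conductor-like model of acetonitrile as it is, within 0.6 kcal/mol in eight cases of ten; against a gap's 0.2 kcal/mol, a barrier's own median move is 2.4 kcal/mol: twice as much or more; how true the continuum model is lies outside these numbers.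

The gap of this pair moves by 1.0 kcal/mol, which lies beyond the 0.6 kcal/mol that covers eight cases of ten; the order of the two is called in the gas phase and too close to call in the conductor-like model of acetonitrile.

How often such an estimate holds was counted on some computed cases of the class; for further cases it may hold less often.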